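Notes for later on this one. The forecaster saw the drawn structures and the list of bonds that change, and it saw no number from the calculation. The reaction as drawn: `c1(nn(-c2ccccc2)c(c1C#N)-c1ccccc1)-c1nn[c:7]([O-:8])c2c1cn(-c1ccccc1)n2.[Br:5][CH2:1]c1ccc(F)cc1>>c1(ccccc1)-n1cc2c([c:7]([O:8][CH2:1]c3ccc(cc3)F)nnc2-c2nn(-c3ccccc3)c(c2C#N)-c2ccccc2)n1.[Br-:5]`. What happens here is an SN2 attack on an alkyl halide by an aryloxide.

O8 carries the formal negative charge and sits on C7 of the substrate. The ring bearing the oxygen is six-membered, with two adjacent nitrogens, and it is fused to a five-membered ring carrying a phenyl group on nitrogen. Attached to that ring is a second five-membered ring with a cyano group and two phenyl groups. In the fluorobenzyl bromide, C1 is the methylene carbon between the para-fluorophenyl ring and Br5. O8-C1 forms and C1-Br5 breaks.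

The forecaster reasoned that O8 was a poor nucleophile for an oxyanion because its charge was spread into the ring. The cyano-bearing substituent was thought to withdraw further density. Giving up that spread at the transition state should raise the barrier compared with a simple alkoxide. The forecaster judged that the benzylic carbon was a favourable centre and that bromide was a good leaving group. The forecaster pictured a transition state with C1-Br5 clearly stretched and O8-C1 longer than the final ether bond. The forecaster concluded with one number for the barrier and one length for each of these bonds.

Now the calculation. Behind both geometries and energies stands the neural network potential OrbMol v2. The measure is gas-phase electronic energy, from the complex of both partners, except where stated. How high is the step? The step comes out with a 19.8 kcal/mol barrier. The blind forecast of 14.0 kcal/mol for the barrier was 5.8 kcal/mol too low. The barrier belongs to a single initial conformer.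

Around C1 the saddle point shows O8-C1-Br5 at 165° at the saddle point. GFN2-xTB gave both the charges and the Wiberg bond orders. How far have the bonds changed at the saddle point? The calculation yields a bond order of 0.30 for O8-C1 in the transition structure, a bond order of 0.47 for C1-Br5 and a bond order of 1.41 for C7-O8. On the partners, the substrate has given up charge at the transition state, and the fluorobenzyl bromide has taken up charge at the transition state.

Now the lengths. The bond to bromine shows a C1-Br5 length of 1.97 Å at the path's start and C1-Br5 at 2.51 Å in the transition state. The guess of 2.38 Å for C1-Br5 ended up 0.13 Å too short. The new bond shows O8-C1 of length 1.45 Å at the product end of the path and O8-C1 at 2.05 Å at the transition state. The forecast of 2.00 Å for O8-C1 lay 0.05 Å too short. The potential imitates ωB97M-V with def2-TZVPD.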